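Where on its path does the saddle point of the step `C/[N:9]=[N+:8](\C)[N-:2]C.C[C:1]#[C:6]Br>>C[N:9]1[N:8](C)[N:2](C)[C:6](Br)=[C:1]1C` lie, and how does that position stand among the steps of its class?

Two bonds have to be made, N9-C1 and N2-C6, and each of them joins a nitrogen to a carbon. No bond breaks outright, and neither molecule loses an atom. N9-N8 drops to a single bond, and C1-C6 drops to a double bond.

The step drawn here, read from left to right, is a 1,3-dipolar cycloaddition of an azimine to an alkyne.

The molecule with the three nitrogens is `C/[N:9]=[N+:8](\C)[N-:2]C`, an open chain that runs N9, N8, N2, with N8 in the middle. As drawn, N9 is joined to N8 by a double bond and N8 to N2 by a single bond. N8 carries the formal positive charge and N2 the formal negative charge. Each of the three nitrogens bears one methyl group.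

The other molecule is `C[C:1]#[C:6]Br`, whose triple bond lies between C1 and C6. C1 bears a methyl group and C6 bears a bromine atom, so the two ends of the triple bond carry different groups.

The new bonds pair the ends of the chain with these two carbons in one particular way. N9, the nitrogen of the double bond, is joined to C1, the carbon with the methyl group. N2, the nitrogen with the negative charge, is joined to C6, the carbon with the bromine atom. The middle atom N8 gains no new bond and keeps its methyl group.

The product is `C[N:9]1[N:8](C)[N:2](C)[C:6](Br)=[C:1]1C`. It holds a five-membered ring of N9, N8, N2, C6 and C1, with a double bond between C6 and C1. Around this ring stand four methyl groups and one bromine atom, and the drawn product has no formal charges.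

At the saddle point the reacting atoms form a ring of five atoms.

How far a bond has come means the share that it has made of its change in Wiberg bond order between the path's two ends; energies are electronic, at B3LYP-D3(BJ)/def2-SVP, in the gas phase, counted from the complex of the two partners. This step's barrier is 16.8 kcal/mol and its reaction energy -48.2 kcal/mol. The saddle point has N9-C1 at 2.25 Å (bond order 0.27) and N2-C6 at 2.19 Å (bond order 0.29). 27%: so far, on the mean, the two forming bonds have come at the saddle point; over 158 steps of the class, computed alike, the median is 30%, and the middle eight tenths run from 28% to 32%: this step lies at the lower edge of that span, within a point of its end. Of these steps the half with a reaction energy of -51.5 kcal/mol or under has its saddle points at a median of 29%, the other half at 30%: within a point of each other: in this class the two halves do not part; this step is of the less downhill half. Beside two other classes computed alike, from the most downhill on, each with its median reaction energy and the median of how far the bonds have come at its saddle points: this step's class, 158 steps: -51.5 kcal/mol, 30%; a transfer of two hydrogens from formic acid to an imine, drawn as one step, 37 steps: -17.3 kcal/mol, 50%; a loss of carbon monoxide from a furan-2,3-dione to an alpha-oxoketene, 158 steps: +18.8 kcal/mol, 69%. In this step's class the bonds have come within 2 points of the class's median in eight of ten or more of the steps: so much to allow for on a next step of the class.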